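Let us look at what stands on the board before we think about any energy. One molecule is `CS/[CH:3]=[CH:6]/[CH:7]=[CH2:2]`, a diene whose four chain carbons run C3, C6, C7, C2. C3 carries a methylthio group, and C2 is a bare methylene end. The other molecule is `N#C/[CH:1]=[CH:9]/C#N`, where C1 and C9 are joined by a double bond and each carries one cyano group. The two cyano groups are trans across that double bond.

Now we connect the two molecules. Two new bonds form, C2-C1 and C3-C9, and the six atoms C3, C6, C7, C2, C1, C9 close a ring. C7-C6 rises to a double bond, while C2-C7, C6-C3 and C1-C9 each drop to a single bond. The sulfur ends up on a ring carbon next to C9, a carbon that bears a cyano group.

Where is the fork, then? Both paths make and change exactly these bonds, and they part at one atom. Path 1 leads to `CS[C@H:3]1[CH:6]=[CH:7][CH2:2][C@@H:1](C#N)[C@@H:9]1C#N`, and path 2 leads to `CS[C@@H:3]1[CH:6]=[CH:7][CH2:2][C@@H:1](C#N)[C@@H:9]1C#N`. We write the two side by side and compare them atom by atom. They carry one configuration at C1 and C9 in common and opposite configurations at C3.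

What would one expect from the structures alone? The forecaster reasoned that the sulfur on C3 would push electron density toward C2. It reasoned that the C3-C9 bond would then stay long in the transition state. The forecaster thought that path 2 would put the methylthio group and the cyano group on C9 on one side of the ring. It judged that these two groups would bother each other only mildly at that distance. The forecaster expected that the electron-poor carbon of that cyano group would find a favourable contact with the polarizable sulfur on path 2. It argued that path 1 would offer no such contact. The forecaster expected that path 2 would have the lower barrier.

What follows is electronic energy at ωB97M-V/def2-TZVP on geometries from B3LYP-D3(BJ)/def2-SVP in the gas phase wherever nothing else is named, with each barrier counted from the separated molecules. The blind forecast that path 2 would have the lower barrier does not hold: the barrier in electronic energy above the separated molecules at ωB97M-V/def2-TZVP//B3LYP-D3(BJ)/def2-SVP in the gas phase on path 2, 12.9 kcal/mol, and that on path 1, 13.3 kcal/mol, are about the same.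

Taking the gap on its own, the barrier in electronic energy above the separated molecules at ωB97M-V/def2-TZVP//B3LYP-D3(BJ)/def2-SVP in the gas phase of path 1 and that of path 2 lie 0.4 kcal/mol apart, which counts as about the same. Path 2 and path 1 lie too close to name a winner.

Now we look at the two products, with the sulfur on C3 in its two configurations. The reaction energy in electronic energy between the separate, relaxed molecules of the two sides at ωB97M-V/def2-TZVP//B3LYP-D3(BJ)/def2-SVP in the gas phase on path 1, -45.4 kcal/mol, is higher than that on path 2, -46.7 kcal/mol.

Next we turn to the two transition states. In each, the reacting atoms form a ring of six atoms: C2, C1, C9, C3, C6, C7 in turn. We want to know how far the two forming bonds have come at that point. The bond orders are of Wiberg's kind, in the IAO basis, at B3LYP-D3(BJ)/def2-SVP. The transition state is early in both paths. The two paths are about the same in the mean share of their change in bond order that the two forming bonds have made, the share of its change in bond order that C2-C1 has made and the share of its change in bond order that C3-C9 has made, all at the transition state.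

Our next question is the synchronicity of the two forming bonds. The synchronicity at the transition state of path 2, 0.76, is larger than that at the transition state of path 1, 0.68. Bond by bond, C2-C1 is further along than C3-C9 at the transition state of path 2, and at the transition state of path 1, C3-C9 is less advanced than C2-C1.

Beside these on the board, the barrier in electronic energy above the separated molecules at B3LYP-D3(BJ)/def2-SVP in the gas phase on path 2, 6.5 kcal/mol, and that on path 1, 6.6 kcal/mol, are about the same.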